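Look at what sits on the reacting atoms. In the alcohol `C[CH2:3][OH:7]`, C3 carries a methyl group, the hydroxyl oxygen O7 with its hydrogen H7, and the hydrogen H3. In the aldehyde `CC(C)(c1ncco1)[CH:9]=[O:1]`, C9 is double-bonded to O1 and joined to a quaternary carbon, and that carbon bears two methyl groups and an oxazole ring. What does the drawing ask of them? Here it is: `C[CH2:3][OH:7].CC(C)(c1ncco1)[CH:9]=[O:1]>>C[CH:3]=[O:7].CC(C)(c1ncco1)[CH2:9][OH:1]`. H3-C9 and H7-O1 form, while H3-C3 and O7-H7 break. C3-O7 rises to a double bond, and C9-O1 drops to a single bond. The step drawn here, read from left to right, is an uncatalysed transfer of two hydrogens from an alcohol to a carbonyl group.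

What would you expect for the barrier? The forecaster reasoned that H3 would have to leave C3 as a hydride with no strong driving force. The forecaster argued that charges would separate across the reacting atoms. The forecaster expected the methyl groups and the oxazole ring to obstruct the approach of ethanol. The forecaster thought the ring should sharpen the electrophilicity of C9 only slightly. The forecaster reasoned that nothing here should lower the cost much.

And the reaction energy? The forecaster reasoned that one aldehyde and alcohol pair would simply be exchanged for another. The forecaster thought this aldehyde should accept a hydride somewhat better than acetaldehyde. The forecaster expected the new hydroxyl hydrogen to point toward the ring nitrogen. The forecaster concluded that the step should be mildly exothermic.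

So how high is the barrier? For everything that comes, unless the sentence names something else, read every energy as electronic energy at ωB97M-V/def2-TZVP on geometries from B3LYP-D3(BJ)/def2-SVP in the gas phase and every barrier as measured from the separated molecules. The calculation finds a barrier that comes to 24.4 kcal/mol in electronic energy above the separated molecules at ωB97M-V/def2-TZVP//B3LYP-D3(BJ)/def2-SVP in the gas phase. The blind forecast of 38.0 kcal/mol for the barrier in electronic energy above the separated molecules at ωB97M-V/def2-TZVP//B3LYP-D3(BJ)/def2-SVP in the gas phase came out 13.6 kcal/mol too high.

Now keep the saddle point and change the kind of energy. With zero-point energy you have a barrier that comes to 21.9 kcal/mol in electronic energy with zero-point energy above the separated molecules at ωB97M-V/def2-TZVP//B3LYP-D3(BJ)/def2-SVP in the gas phase. Enthalpy brings a barrier that comes to 21.1 kcal/mol in enthalpy above the separated molecules at ωB97M-V/def2-TZVP//B3LYP-D3(BJ)/def2-SVP in the gas phase. Harmonic free energy brings a barrier that comes to 34.6 kcal/mol in free energy (harmonic, 1 atm) above the separated molecules at ωB97M-V/def2-TZVP//B3LYP-D3(BJ)/def2-SVP in the gas phase.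

What about soft vibrations? The treatment of low modes after Grimme gives each vibration an entropy between that of a harmonic oscillator and that of a free rotor, the softer the vibration the closer to the rotor, while zero-point energy and enthalpy stay harmonic. That treatment yields a barrier that comes to 35.1 kcal/mol in free energy (low modes after Grimme, 1 atm) above the separated molecules at ωB97M-V/def2-TZVP//B3LYP-D3(BJ)/def2-SVP in the gas phase.

And the standard state? The harmonic treatment now gives a barrier that comes to 32.7 kcal/mol in free energy (harmonic, 1 M) above the separated molecules at ωB97M-V/def2-TZVP//B3LYP-D3(BJ)/def2-SVP in the gas phase. The treatment of low modes now gives a barrier that comes to 33.2 kcal/mol in free energy (low modes after Grimme, 1 M) above the separated molecules at ωB97M-V/def2-TZVP//B3LYP-D3(BJ)/def2-SVP in the gas phase.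

What happens if you keep the geometries and change the level? One set of structures, the saddle point and the minima on both sides as optimised at B3LYP-D3(BJ)/def2-SVP, gives a barrier in electronic energy above the separated molecules in the gas phase of 15.9 kcal/mol at B3LYP-D3(BJ)/def2-SVP, 23.5 kcal/mol at M06-2X/6-311+G(d,p), 17.9 kcal/mol at PBE0-D3(BJ)/def2-TZVP, 19.0 kcal/mol at ωB97X-D/def2-SVP and 24.4 kcal/mol at ωB97M-V/def2-TZVP. Now take the shifts one at a time. With B3LYP-D3(BJ)/def2-SVP as the reference, ωB97X-D/def2-SVP//B3LYP-D3(BJ)/def2-SVP gives a barrier, counted from the separated molecules, that is 3.1 kcal/mol higher, in electronic energy in the gas phase. Next, with B3LYP-D3(BJ)/def2-SVP as the reference, PBE0-D3(BJ)/def2-TZVP//B3LYP-D3(BJ)/def2-SVP gives a barrier, counted from the separated molecules, that is 2.0 kcal/mol higher, in electronic energy in the gas phase. Finally, with B3LYP-D3(BJ)/def2-SVP as the reference, M06-2X/6-311+G(d,p)//B3LYP-D3(BJ)/def2-SVP gives a barrier, counted from the separated molecules, that is 7.6 kcal/mol higher, in electronic energy in the gas phase.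

Where does the step lead? You get a -1.2 kcal/mol reaction energy in electronic energy between the minima at the two ends of the path at B3LYP-D3(BJ)/def2-SVP in the gas phase. You also get a -2.2 kcal/mol reaction energy in electronic energy between the minima at the two ends of the path at ωB97M-V/def2-TZVP//B3LYP-D3(BJ)/def2-SVP in the gas phase. The calculation adds a -5.5 kcal/mol reaction energy in electronic energy between the separate, relaxed molecules of the two sides at ωB97M-V/def2-TZVP//B3LYP-D3(BJ)/def2-SVP in the gas phase. The blind forecast of -3.0 kcal/mol for the reaction energy in electronic energy between the separate, relaxed molecules of the two sides at ωB97M-V/def2-TZVP//B3LYP-D3(BJ)/def2-SVP in the gas phase came out 2.5 kcal/mol too high.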